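Let us write the step on the board: `Clc1ccc([N:3]=[N+:1]=[N-:9])cc1.CO/[CH:5]=[CH:8]/C=O>>CO[C@H:5]1[N:9]=[N:1][N:3](c2ccc(Cl)cc2)[C@@H:8]1C=O`. We have two bonds to make, N3-C8 and N9-C5. C8-C5 drops to a single bond, and N3-N1 drops to a single bond as well. The drawing shows no bond that breaks outright. The step drawn here, read from left to right, is a 1,3-dipolar cycloaddition of an azide to an alkene.

N3 carries the chlorophenyl ring, N1 stands in the middle of the azide, and N9 is its end atom. On the alkene, C5 bears the methoxy group and C8 bears the carbonyl group. N3 goes to C8 and N9 goes to C5, so a ring of five atoms closes in the product.

We optimise the saddle point and the minima on both sides at B3LYP-D3(BJ)/def2-SVP in the gas phase. In the calculation, the reacting atoms form a ring of five atoms at the saddle point, and the carbonyl group on C8 stands s-trans, its oxygen on the side of its bond to C8 away from the double bond C8-C5. Every other level is a single point on those geometries. So how high is this saddle point at B3LYP-D3(BJ)/def2-SVP? And what do PBE0-D3(BJ)/def2-SVP and PBE0-D3(BJ)/def2-TZVP make of it?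

Let us fix our terms: here the level is B3LYP-D3(BJ)/def2-SVP in the gas phase, energies are told in electronic energy and a barrier is measured from the separated molecules, save where something else is named. We begin with the level of the optimisation, where the calculation gives a barrier of 18.2 kcal/mol at B3LYP-D3(BJ)/def2-SVP in the gas phase, in electronic energy, above the separated molecules. Our next single point yields a barrier of 18.0 kcal/mol at PBE0-D3(BJ)/def2-SVP//B3LYP-D3(BJ)/def2-SVP in the gas phase, in electronic energy, above the separated molecules. Now we keep the name of the functional and turn to the next basis set, and the saddle point carries a barrier of 21.5 kcal/mol at PBE0-D3(BJ)/def2-TZVP//B3LYP-D3(BJ)/def2-SVP in the gas phase, in electronic energy, above the separated molecules.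

Now the whole step, from the two reactants to the ring. We begin again with the optimisation's own level, which yields a reaction energy of -16.8 kcal/mol at B3LYP-D3(BJ)/def2-SVP in the gas phase, in electronic energy, between the separate, relaxed molecules of the two sides. The next single point brings a reaction energy of -24.1 kcal/mol at PBE0-D3(BJ)/def2-SVP//B3LYP-D3(BJ)/def2-SVP in the gas phase, in electronic energy, between the separate, relaxed molecules of the two sides. The last one brings a reaction energy of -19.5 kcal/mol at PBE0-D3(BJ)/def2-TZVP//B3LYP-D3(BJ)/def2-SVP in the gas phase, in electronic energy, between the separate, relaxed molecules of the two sides.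

Back to the saddle point, and we set each single point against the level of the optimisation, in the same order. Here is the opening pair: in electronic energy in the gas phase, the change from B3LYP-D3(BJ)/def2-SVP to PBE0-D3(BJ)/def2-SVP//B3LYP-D3(BJ)/def2-SVP moves the barrier, counted from the separated molecules, by 0.2 kcal/mol: the two values count as about the same. We close with the second pair: in electronic energy in the gas phase, the change from B3LYP-D3(BJ)/def2-SVP to PBE0-D3(BJ)/def2-TZVP//B3LYP-D3(BJ)/def2-SVP raises the barrier, counted from the separated molecules, by 3.3 kcal/mol.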